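Trust the drawing and nothing else yet. The reaction as drawn is `O=c1o[cH:7][cH:1][cH:4][c:6]1Cl.C1CC1[C:5]#[CH:3]>>O=C1O[C@H:7]2[CH:1]=[CH:4][C@:6]1(Cl)[C:5](C1CC1)=[CH:3]2`. The pyrone ring has six members, with a ring oxygen and a carbonyl group among them. C6 carries the chlorine and stands next to the carbonyl carbon. C7 carries a hydrogen and stands next to the ring oxygen. Between them lie C1 and C4, each with its hydrogen. On the alkyne, C5 carries the cyclopropyl group and C3 carries a hydrogen. As drawn, from left to right, this step is a Diels-Alder reaction of a 2-pyrone with an alkyne.

Two bonds form, C6-C5 and C7-C3, so the carbon with the chlorine is joined to the carbon with the cyclopropyl group, and the carbon beside the ring oxygen is joined to the terminal alkyne carbon. The ring oxygen and the carbonyl carbon stay bonded as drawn, now in a bridge between C6 and C7. C4-C1 rises to a double bond. C6-C4 drops to a single bond. C1-C7 drops to a single bond. C5-C3 is drawn triple in the alkyne and double in the product. The drawing says which atoms end up joined. Heights and timing have to come from the calculation.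

Heights need a convention. From here on, read every energy as electronic energy at B3LYP-D3(BJ)/def2-SVP in the gas phase unless the sentence names something else, and every barrier as measured from the complex of the two partners. Timing needs one too: by bond order is meant the Wiberg bond order in the IAO basis.

How far apart do C6 and C5 stand, and C7 and C3? 3% into the stretch of the path in which the bonds change, the electronic energy at B3LYP-D3(BJ)/def2-SVP in the gas phase stands at 12.4 kcal/mol above the complex of the two partners; C6-C5 is 2.84 Å long (bond order 0.04), C7-C3 is 2.44 Å long (0.09). Where does the transition state lie? The transition state lies at 32% of the stretch of the path in which the bonds change. How high is the climb? The calculation finds a barrier above the complex of the two partners, in electronic energy at B3LYP-D3(BJ)/def2-SVP in the gas phase that comes to 22.5 kcal/mol. Beside it stands a barrier above the complex of the two partners, in electronic energy at ωB97M-V/def2-TZVP//B3LYP-D3(BJ)/def2-SVP in the gas phase that comes to 26.4 kcal/mol.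

How far have the two forming bonds come at the transition state? The two forming bonds have made 33% of their change in bond order at the transition state, on average: by that measure (under 40% early, over 60% late) it is early; where it lies on the way, in per cent of the stretch, is another measure. Do C6-C5 and C7-C3 change together, or one after the other? Along the path C6-C5 lags behind C7-C3. At what point of the stretch has each bond reached the middle of its change? C7-C3 has made half of its change by 33% of the stretch of the path in which the bonds change, and C6-C5 has made half of its change by 61% of that stretch. The path has a single stage.

What do C6-C5 and C7-C3 look like at the close of the stretch? 99% into the stretch of the path in which the bonds change, the electronic energy at B3LYP-D3(BJ)/def2-SVP in the gas phase stands at 16.5 kcal/mol below the complex of the two partners; C6-C5 is 1.69 Å long (bond order 0.86), C7-C3 is 1.53 Å long (0.98). The path goes on beyond the point at 99% of that stretch: the energy there is still 12.1 kcal/mol above the minimum at the product end of the path. The calculation gives a -28.6 kcal/mol reaction energy between the minima at the two ends of the path, in electronic energy at B3LYP-D3(BJ)/def2-SVP in the gas phase.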